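Start with what you can read off the drawing: `C/[CH:6]=[CH:9]\[CH2:7][O:4]/[CH:1]=[CH:2]/c1ccccc1F>>C[C@H:6]([CH:9]=[CH2:7])[C@H:2](c1ccccc1F)[CH:1]=[O:4]`. C2 carries a benzene ring with a fluorine on the neighbouring ring carbon, and C2 is double-bonded to C1. C1 is joined to O4, and O4 is joined to C7. C7 is a methylene end joined to C9, and C9 is double-bonded to C6, which carries a methyl group.

What has to change? C2-C6 forms and O4-C7 breaks. C1-O4 rises to a double bond and C7-C9 rises to a double bond, while C2-C1 drops to a single bond and C9-C6 drops to a single bond. The step drawn here, read from left to right, is a Claisen-type [3,3]-sigmatropic rearrangement of an allyl vinyl or allyl aryl ether, sulfide or amine. The reacting atoms form a ring of six atoms, and at the transition state that ring is a boat, lying roughly as in the boat form of cyclohexane.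

What should you expect from these structures alone? The forecaster concluded that the path would run in one stage, with a single transition state and no intermediate. The forecaster reasoned that the aryl group on C2 would lower the barrier, and that the boat arrangement would raise it. The forecaster reasoned that O4-C7 should change before C2-C6, since the aryl ring on C2 and the allyl fragment on the C6 to C7 side should stabilize the charge or radical character building up. It judged that the transition state would be central, since the breaking bond should be advanced while the forming bond should lag.

Now to the calculation: here the level is B3LYP-D3(BJ)/def2-SVP in the gas phase, energies are told in electronic energy and a barrier is measured from the minimum at the reactant end of the path, save where something else is named. By bond order is meant the Wiberg bond order in the IAO basis, by charge the IAO charge.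

Watch C2-C6 and O4-C7 on the climb. Once 25% of the stretch of the path in which the bonds change lies behind, the electronic energy at B3LYP-D3(BJ)/def2-SVP in the gas phase has come to 27.8 kcal/mol above the minimum at the reactant end of the path; C2-C6 measures 2.65 Å (bond order 0.11), O4-C7 measures 1.88 Å (0.52).

Where does the transition state lie? 39% of the stretch of the path in which the bonds change lies before the transition state. The blind forecast that the transition state would be central holds: judged by how far the bond changes have come at the transition state, 44% on average (under 40% early, over 60% late), the transition state is central; the per cent of the stretch says where it lies on the way, which is another measure.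

How high is that saddle point? The calculation gives a 36.4 kcal/mol barrier in electronic energy above the minimum at the reactant end of the path at ωB97M-V/def2-TZVP//B3LYP-D3(BJ)/def2-SVP in the gas phase. Beside it stands a 29.6 kcal/mol barrier in electronic energy above the minimum at the reactant end of the path at B3LYP-D3(BJ)/def2-SVP in the gas phase. The blind forecast of 31.0 kcal/mol for the barrier in electronic energy above the minimum at the reactant end of the path at B3LYP-D3(BJ)/def2-SVP in the gas phase came out 1.4 kcal/mol too high, which counts as a hit.

Do O4-C7 and C2-C6 change together or one after the other? The blind forecast that O4-C7 would change before C2-C6 along the path holds: along the path O4-C7 changes before C2-C6. O4-C7 reaches half of its change at 29% of the stretch of the path in which the bonds change, and C2-C6 reaches half of its change at 62% of that stretch.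

How many stages does the path have? The blind forecast that the path would run in one stage holds: the path runs in one stage.

Now take C2-C6 and O4-C7 once more. Once 49% of the stretch of the path in which the bonds change lies behind, the electronic energy at B3LYP-D3(BJ)/def2-SVP in the gas phase has come to 28.7 kcal/mol above the minimum at the reactant end of the path; C2-C6 measures 2.42 Å (bond order 0.32), O4-C7 measures 2.19 Å (0.21). From the point at 49% of that stretch the energy has 37.0 kcal/mol yet to fall to the minimum at the product end of the path. The step comes to a -8.3 kcal/mol reaction energy in electronic energy between the minima at the two ends of the path at B3LYP-D3(BJ)/def2-SVP in the gas phase.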